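We start at the board with the two molecules as drawn. On the left stands the azide `Fc1ccc([N:8]=[N+:2]=[N-:9])cc1`: N8 carries the aromatic ring, which has fluorine para to the azide chain, N2 sits in the middle of that chain, and N9 is the terminal nitrogen, bonded to N2 alone. Beside it we draw the alkene `C/[CH:5]=[CH:7]\CC#N`, with a methyl group on C5 and, on C7, a methylene that carries the cyano group. On the right we write `C[C@@H:5]1[N:8](c2ccc(F)cc2)[N:2]=[N:9][C@@H:7]1CC#N`. Reading the labels, we find C5 bonded to N8 and C7 bonded to N9, in a ring of five atoms: C5, N8, N2, N9 and C7.

As drawn, from left to right, this step is a 1,3-dipolar cycloaddition of an azide to an alkene.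

Two bonds form, N8-C5 and N9-C7. C5-C7 drops to a single bond, and N8-N2 drops to a single bond. At the saddle point the reacting atoms form a ring of five atoms. We have that saddle point and the minima on both sides optimised at B3LYP-D3(BJ)/def2-SVP in the gas phase, and every other level on our board is a single point on those geometries.

How high is the barrier at the geometry's own level? What does each single point give for this same saddle point? And how far does each one stand from the first value? Before we write any energy down, here the level is B3LYP-D3(BJ)/def2-SVP in the gas phase, energies are told in electronic energy and a barrier is measured from the separated molecules, save where something else is named.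

We begin with the geometry's own level, which gives a barrier of 10.7 kcal/mol at B3LYP-D3(BJ)/def2-SVP in the gas phase, in electronic energy, above the separated molecules. Now the single points. First on the board comes a barrier of 20.0 kcal/mol at B3LYP/6-31G(d)//B3LYP-D3(BJ)/def2-SVP in the gas phase, in electronic energy, above the separated molecules. Under it we write a barrier of 13.9 kcal/mol at M06-2X/6-31G(d)//B3LYP-D3(BJ)/def2-SVP in the gas phase, in electronic energy, above the separated molecules. The next line carries a barrier of 19.9 kcal/mol at M06-2X/def2-TZVP//B3LYP-D3(BJ)/def2-SVP in the gas phase, in electronic energy, above the separated molecules. Then we put up a barrier of 11.1 kcal/mol at PBE0-D3(BJ)/def2-SVP//B3LYP-D3(BJ)/def2-SVP in the gas phase, in electronic energy, above the separated molecules. The final line of this column holds a barrier of 19.9 kcal/mol at ωB97X-D/def2-TZVP//B3LYP-D3(BJ)/def2-SVP in the gas phase, in electronic energy, above the separated molecules.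

Now the reaction energies, for the closed ring against the two starting molecules. The geometry's own level gives a -29.3 kcal/mol reaction energy at B3LYP-D3(BJ)/def2-SVP in the gas phase, in electronic energy, between the separate, relaxed molecules of the two sides. In the second column we enter a -22.4 kcal/mol reaction energy at B3LYP/6-31G(d)//B3LYP-D3(BJ)/def2-SVP in the gas phase, in electronic energy, between the separate, relaxed molecules of the two sides. Below that stands a -36.6 kcal/mol reaction energy at M06-2X/6-31G(d)//B3LYP-D3(BJ)/def2-SVP in the gas phase, in electronic energy, between the separate, relaxed molecules of the two sides. We continue with a -29.2 kcal/mol reaction energy at M06-2X/def2-TZVP//B3LYP-D3(BJ)/def2-SVP in the gas phase, in electronic energy, between the separate, relaxed molecules of the two sides. The next entry is a -36.7 kcal/mol reaction energy at PBE0-D3(BJ)/def2-SVP//B3LYP-D3(BJ)/def2-SVP in the gas phase, in electronic energy, between the separate, relaxed molecules of the two sides. We close the column with a -29.8 kcal/mol reaction energy at ωB97X-D/def2-TZVP//B3LYP-D3(BJ)/def2-SVP in the gas phase, in electronic energy, between the separate, relaxed molecules of the two sides.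

How far from the geometry's own barrier does each single point stand? Going down the board in the same order, with B3LYP-D3(BJ)/def2-SVP as the reference, B3LYP/6-31G(d)//B3LYP-D3(BJ)/def2-SVP gives a barrier, counted from the separated molecules, that is 9.3 kcal/mol higher, in electronic energy in the gas phase. For the second single point, with B3LYP-D3(BJ)/def2-SVP as the reference, M06-2X/6-31G(d)//B3LYP-D3(BJ)/def2-SVP gives a barrier, counted from the separated molecules, that is 3.2 kcal/mol higher, in electronic energy in the gas phase. For the third, with B3LYP-D3(BJ)/def2-SVP as the reference, M06-2X/def2-TZVP//B3LYP-D3(BJ)/def2-SVP gives a barrier, counted from the separated molecules, that is 9.2 kcal/mol higher, in electronic energy in the gas phase. For the fourth, with B3LYP-D3(BJ)/def2-SVP as the reference, PBE0-D3(BJ)/def2-SVP//B3LYP-D3(BJ)/def2-SVP moves the barrier, counted from the separated molecules, by no more than 0.4 kcal/mol, in electronic energy in the gas phase: the two values count as about the same. And for the fifth, with B3LYP-D3(BJ)/def2-SVP as the reference, ωB97X-D/def2-TZVP//B3LYP-D3(BJ)/def2-SVP gives a barrier, counted from the separated molecules, that is 9.2 kcal/mol higher, in electronic energy in the gas phase.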